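How high is the barrier when a nitrogen atom reaches for the far carbon of a chain that it carries itself? You have the step as drawn in front of you: `COc1ccc(CN2CCC([N:4](CCC[CH2:7][Br:3])[C@@H]3C[C@H]4CC[C@]3(C)C4(C)C)CC2)c(F)c1>>COc1ccc(CN2CCC([N+:4]3([C@@H]4C[C@H]5CC[C@]4(C)C5(C)C)CCC[CH2:7]3)CC2)c(F)c1.[Br-:3]`. The drawing shows a displacement of bromide by an amine of the same chain, which closes a ring.

What has to change? Two bonds: N4-C7 forms and C7-Br3 breaks. Now look at the groups around the reacting atoms. In the reactant, N4 carries three carbon groups: the ring that holds the second nitrogen, the bridged ring system with its methyl groups, and the bromobutyl chain. Three methylene groups separate N4 from C7, and C7 is the terminal methylene of that chain, bearing Br3. What do you find on the right-hand side? The product holds a new five-membered ring. Its ring nitrogen bears four carbon groups and a positive formal charge, and the bromine appears as bromide, with a negative charge.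

So how long are the two bonds in the picture between these sides? The reactant has a C7-Br3 distance of 1.95 Å at the reactant end of the path. The transition state has an N4-C7 separation of 2.08 Å and C7-Br3 at 2.48 Å at the transition state, and the product has N4-C7 of length 1.53 Å at the end of the path.

Now for the bond orders, and keep in mind that the Wiberg bond orders come from GFN2-xTB. What do the two changing bonds look like at the transition state? The calculation finds an N4-C7 bond order of 0.32 at the saddle and a C7-Br3 bond order of 0.56.

Back to our opening question, then: what does this step cost? The origin of both energies and geometries is a neural network potential, OrbMol v2. Note that gas-phase free energy (Grimme's treatment of low modes, 298 K, 1 atm) is meant, measured from the reactant-side minimum, where nothing else is named. For the climb you get a barrier of 25.3 kcal/mol. And where does the step finish? The calculation assigns it a reaction energy of 2.8 kcal/mol, between the two end minima, the products lying together as an ion pair. The barrier comes from one initial conformer. The potential aims to copy ωB97M-V in def2-TZVPD. The uphill reaction energy belongs to the gas phase. A polar solvent stabilises the ammonium and bromide ions, and there such a ring closure runs downhill.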